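The 4-chlorophenyl member: `O=[S@:3](c1ccc(Cl)cc1)[O:7][CH2:6][C:8]#[CH:1]>>O=[S:3](c1ccc(Cl)cc1)([CH:1]=[C:8]=[CH2:6])=[O:7]`. The 1,3-dioxolan-2-yl member: `O=[S@@:3](C1OCCO1)[O:7][CH2:6][C:8]#[CH:1]>>O=[S:3](C1OCCO1)([CH:1]=[C:8]=[CH2:6])=[O:7]`.

Taken from left to right as drawn, each of the two reactions is a [2,3] rearrangement of a propargyl sulfinate to an allenyl sulfone.

One change between the two structures: the group on S3. The 4-chlorophenyl member has a 4-chlorophenyl ring there, the 1,3-dioxolan-2-yl member a 1,3-dioxolan-2-yl ring. Left-hand side, both members: a propargyl sulfinate, with S3 bonded to O7, O7 to the methylene carbon C6, C6 to C8, and C8 triple-bonded to the terminal carbon C1. Right-hand side, both members: an allenyl sulfone, with C1, C8 and C6 as the allene chain, C6 now a methylene end, and S3 bonded to C1. New on the right: C1-S3 forms. Gone from the left: C6-O7 breaks. The drawn orders differ as well: C1-C8 is triple on the left and double on the right, C8-C6 single on the left and double on the right, O7-S3 single on the left and double on the right. Where the group sits: directly on S3 on both sides, an atom whose bonds change. In the 4-chlorophenyl member a ring carbon is the point of attachment, with the chlorine para to it, further off. In the 1,3-dioxolan-2-yl member the point of attachment is the ring carbon between the two ring oxygens.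

Reaction energies are ranked with their signs, the more negative being the lower, and not ranked at 1.0 kcal/mol or less apart; one definition serves both members: right-hand side less left-hand side, taken between the reactant and the product, each at its lowest located minimum; only the level changes; the reaction energies stay electronic and in the gas phase; structures are not part of the comparison: reactants and products are those optimised at B3LYP-D3(BJ)/def2-SVP for both levels.

At B3LYP-D3(BJ)/def2-SVP the 4-chlorophenyl member shows a reaction energy of -1.9 kcal/mol, the 1,3-dioxolan-2-yl member one of -0.2 kcal/mol: a difference of 1.7 kcal/mol, and the 4-chlorophenyl member lies lower.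

At ωB97M-V/def2-TZVP the reaction energy of the 4-chlorophenyl member is -14.4 kcal/mol and that of the 1,3-dioxolan-2-yl member -12.9 kcal/mol: the 4-chlorophenyl member is lower in reaction energy by 1.5 kcal/mol.

On paper, the 1,3-dioxolan-2-yl member's reaction forwards and the 4-chlorophenyl member's backwards add up to an exchange, whose energy is the 1,3-dioxolan-2-yl member's reaction energy less the 4-chlorophenyl member's.

The shifts from B3LYP-D3(BJ)/def2-SVP to ωB97M-V/def2-TZVP are -12.5 kcal/mol (the 4-chlorophenyl member) and -12.7 kcal/mol (the 1,3-dioxolan-2-yl member); with its sign, the difference is +1.7 kcal/mol before and +1.5 kcal/mol after the change, 0.2 kcal/mol apart.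

For 41 counted pairs from 35 reactions of the class, the median sizes are 12.5 kcal/mol for the shift of a reaction energy and 0.4 kcal/mol for the change of a difference; in eight pairs out of ten the change stays at 1.2 kcal/mol or less; a lower member is named at B3LYP-D3(BJ)/def2-SVP in 13 pairs; at ωB97M-V/def2-TZVP that member stays lower in 8, gives way in none, and the call is too close in 5; this pair is one of the pairs counted for the class.

If a pair is a new one of this class, estimate the difference at ωB97M-V/def2-TZVP by the one at B3LYP-D3(BJ)/def2-SVP; eight times out of ten the two lie within 1.2 kcal/mol; the lower member stays the lower in 8 of 13 pairs that can be ranked; a difference changes by 0.4 kcal/mol in the median, a reaction energy on its own shifts by 12.5 kcal/mol: at least twice as much; what is measured is the change of level, not the error of either level.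

Held against that rule, this pair's difference changes by 0.2 kcal/mol, within the rule's 1.2 kcal/mol; at B3LYP-D3(BJ)/def2-SVP as at ωB97M-V/def2-TZVP, the lower reaction energy belongs to the 4-chlorophenyl member.

How often such an estimate holds was counted on some computed cases of the class; for further cases it may hold less often.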